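I begin with the drawing: `c1(OC[CH:2]=[CH2:5])c(c(C(NCc2occc2)=O)cc(S(=O)(=O)N2CCCCC2)[c:4]1)O>>[CH2:5]1[CH:2]COc2[c:4]1c(cc(C(NCc1occc1)=O)c2O)S(N1CCCCC1)(=O)=O`. C4 is the radical carbon, a ring atom of the arene. One neighbour of C4 carries the sulfonyl group with its piperidine ring. The other neighbour carries the ether oxygen of the allyl group. From that oxygen I count a methylene, then C2, then the terminal methylene C5. C2 and C5 share the double bond. In kind, the step is a closure of a six-membered ring by an aryl radical onto an allyl group.

Now I list the changes. C5-C4 forms. C5-C2 drops to a single bond. In the product the radical sits on C2. The rest of the molecule, amide, furan ring and ring hydroxyl group, stays as drawn.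

Two questions stand open. How far apart are C5 and C4 at the saddle point? How long is C5-C2 there? My reference is the double bond, and I note C5-C2 at 1.32 Å at the start of the path. I write down a C5-C4 distance of 2.38 Å at the saddle point, alongside a C5-C2 distance of 1.34 Å in the transition structure. Next comes a C5-C4 distance of 1.51 Å at the product end of the path, with C5-C2 of length 1.49 Å at the end of the path.

That leaves the energy. How large is the barrier, and where does the step come out? For the energies, values are gas-phase electronic energy, counted from the path's first minimum. A neural network potential named OrbMol v2 produced the energies and structures. This ring closure has a barrier that comes to 5.3 kcal/mol. The step comes out with a reaction energy that comes to -35.9 kcal/mol from start to end of the path. The barrier is that of one starting conformer. The potential aims to copy ωB97M-V in def2-TZVPD.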